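A: Here is the step as drawn: `Cc1cc(C2CCCC2)c[n:4][c:5]1[N:6]=[N+:7]=[N-:3]>>Cc1cc(C2CCCC2)c[n:4]2[c:5]1[n:6][n:7][n:3]2`. C5 carries the azide group through N6, and in the six-membered ring it is bonded to N4 on one side and to the carbon with the methyl group on the other. The cyclopentyl group stands across the ring from C5.

B: And the terminal atom of the azide group?

A: That is N3, and N4-N3 forms. On the right of the arrow, the six-membered ring carries a fused five-membered ring of four nitrogens and one carbon.

A: As drawn, from left to right, this step is an azide-tetrazole ring closure.

B: Where do the structures come from?

A: The saddle point and the minima on both sides were optimised at B3LYP-D3(BJ)/def2-SVP. Every other level is a single point on those geometries.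

B: Then two questions are open. How high is the saddle point above the reactant, and how far do the numbers differ from level to level?

A: What follows is electronic energy at B3LYP-D3(BJ)/def2-SVP in the gas phase, with each barrier counted from the reactant at its lowest located minimum, wherever nothing else is named. The ring closure needs a barrier of 20.3 kcal/mol in electronic energy above the reactant at its lowest located minimum at B3LYP-D3(BJ)/def2-SVP in the gas phase. For the whole step the calculation has a reaction energy of -0.4 kcal/mol in electronic energy between the reactant and the product, each at its lowest located minimum at B3LYP-D3(BJ)/def2-SVP in the gas phase.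

B: And M06-2X/6-31G(d)?

A: On the same structures, the saddle point stands at a barrier of 21.1 kcal/mol in electronic energy above the reactant at its lowest located minimum at M06-2X/6-31G(d)//B3LYP-D3(BJ)/def2-SVP in the gas phase. The step as a whole comes out with a reaction energy of -6.8 kcal/mol in electronic energy between the reactant and the product, each at its lowest located minimum at M06-2X/6-31G(d)//B3LYP-D3(BJ)/def2-SVP in the gas phase. As for the shift, set against B3LYP-D3(BJ)/def2-SVP, M06-2X/6-31G(d)//B3LYP-D3(BJ)/def2-SVP moves the barrier, counted from the reactant at its lowest located minimum, by 0.8 kcal/mol: the two values count as about the same; both barriers are in electronic energy in the gas phase.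

B: What about PBE0-D3(BJ)/def2-SVP, with the basis set of the optimisation?

A: Here the ring closure needs a barrier of 20.5 kcal/mol in electronic energy above the reactant at its lowest located minimum at PBE0-D3(BJ)/def2-SVP//B3LYP-D3(BJ)/def2-SVP in the gas phase. Its counterpart for the whole step is a reaction energy of -4.8 kcal/mol in electronic energy between the reactant and the product, each at its lowest located minimum at PBE0-D3(BJ)/def2-SVP//B3LYP-D3(BJ)/def2-SVP in the gas phase. Once again the shift is worth stating: set against B3LYP-D3(BJ)/def2-SVP, PBE0-D3(BJ)/def2-SVP//B3LYP-D3(BJ)/def2-SVP moves the barrier, counted from the reactant at its lowest located minimum, by 0.2 kcal/mol: the two values count as about the same; both barriers are in electronic energy in the gas phase.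

B: Now change the basis set alone and take PBE0-D3(BJ)/def2-TZVP. What happens to the two numbers?

A: The saddle point now has a barrier of 19.8 kcal/mol in electronic energy above the reactant at its lowest located minimum at PBE0-D3(BJ)/def2-TZVP//B3LYP-D3(BJ)/def2-SVP in the gas phase. The two ends of the step are separated by a reaction energy of -6.4 kcal/mol in electronic energy between the reactant and the product, each at its lowest located minimum at PBE0-D3(BJ)/def2-TZVP//B3LYP-D3(BJ)/def2-SVP in the gas phase. Against the starting level, set against B3LYP-D3(BJ)/def2-SVP, PBE0-D3(BJ)/def2-TZVP//B3LYP-D3(BJ)/def2-SVP moves the barrier, counted from the reactant at its lowest located minimum, by 0.5 kcal/mol: the two values count as about the same; both barriers are in electronic energy in the gas phase.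

B: One level remains, ωB97X-D/6-311+G(d,p). Where does it place the saddle point?

A: On the same geometries, the ring closure needs a barrier of 20.7 kcal/mol in electronic energy above the reactant at its lowest located minimum at ωB97X-D/6-311+G(d,p)//B3LYP-D3(BJ)/def2-SVP in the gas phase. For reactant and product it yields a reaction energy of -5.7 kcal/mol in electronic energy between the reactant and the product, each at its lowest located minimum at ωB97X-D/6-311+G(d,p)//B3LYP-D3(BJ)/def2-SVP in the gas phase. The last shift completes the set: set against B3LYP-D3(BJ)/def2-SVP, ωB97X-D/6-311+G(d,p)//B3LYP-D3(BJ)/def2-SVP moves the barrier, counted from the reactant at its lowest located minimum, by 0.4 kcal/mol: the two values count as about the same; both barriers are in electronic energy in the gas phase.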